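What actually happens at the atoms in this step, and how high is its barrier?

Take the drawing first, `[H]/N=[C:4](\[N:5]=[C:7](/C)N)[N:9](C)N>>C[C:7](N)([N:5]=[C:4]=N)[N:9](C)N`: C4 bears three nitrogens, namely an imine nitrogen with one hydrogen, N5 and N9, while C7 bears a methyl group, an amino group and N5. The bonds that change in this step: a carbon-nitrogen bond forms, a carbon-nitrogen bond breaks, a carbon-nitrogen single bond becomes a double bond and a carbon-nitrogen double bond becomes a single bond; the members of its class, steps that start from one molecule, drawn from a public data set and recomputed here, share this pattern. In the steps of one class the same bonds change and the same ones share an atom; the members have at most 10 non-hydrogen atoms.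

The reactant is an open chain in which N5 links C4 and C7, drawn with a single bond to C4 and a double bond to C7. N5 carries no hydrogen and no group of its own. N9 carries a methyl group and an amino group, and in the reactant it is bonded to C4. In this step the N9-C7 bond forms and the N9-C4 bond breaks. Within the link, C7-N5 drops to a single bond and C4-N5 rises to a double bond. At the saddle point C4, N5, C7 and N9 form a ring of four atoms. The product, again an open chain, is a carbodiimide: C4 now bears two double bonds, one to N5 and one to the imine nitrogen, and C7 now bears four single bonds, with N9 as its new neighbour.

Barriers from the minimum at the reactant end of the path, in electronic energy, in the gas phase, on geometries optimised at B3LYP-D3(BJ)/def2-SVP. From B3LYP/def2-SVP to B3LYP-D3(BJ)/def2-SVP this step's barrier goes from 49.6 kcal/mol to 47.7 kcal/mol: by -1.9 kcal/mol. That move has a median of -0.7 kcal/mol in its class (116 steps computed alike) and runs from -2.3 kcal/mol to 0.0 kcal/mol in eight of ten: this step lies inside that span. Here the allowance outweighs the class's median move, -0.7 kcal/mol; for a next step of this class computed alike, add the class's median to its barrier at B3LYP/def2-SVP and allow 1.6 kcal/mol either way for the barrier at B3LYP-D3(BJ)/def2-SVP: of the steps counted, eight of ten or more bear that out. With nothing added this step's barriers at B3LYP/def2-SVP and at B3LYP-D3(BJ)/def2-SVP lie 1.9 kcal/mol apart; with the median added the sum reads 48.9 kcal/mol and misses by 1.2 kcal/mol: within the allowance. The 116 steps counted include this step.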